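What does the barrier of `[H]/N=[C:7](/C)[NH2:1].[H]/[N:2]=[C:6](/C)N>>[H]/N=[C:7](/C)[C:6](C)(N)[NH:2][NH2:1]` come to in two kinds of calculation, and what do I allow for on a next step of the same kind?

Start with the bonds: C6-C7 and N2-N1 have to be made, C7-N1 has to be broken, and C6-N2 drops to a single bond. A carbon-carbon bond forms, a nitrogen-nitrogen bond forms, a carbon-nitrogen bond breaks and a carbon-nitrogen double bond becomes a single bond: this pattern the step shares with the other members of its class, steps that start from two molecules, all from a public data set, all recomputed alike. Of a structure only the changing bonds, and which of them have an atom in common, decide on membership; 10 non-hydrogen atoms is the largest member's size.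

Now the two molecules. They are one compound, `[H]/N=C(/C)N`, taken twice: a central carbon with a methyl group, an amino group and a double bond to an imine nitrogen that carries one hydrogen. The labels tell the two copies apart by the atoms that react in each. One copy reacts at C7 and its amino nitrogen N1, which carries two hydrogens; C7 also bears a methyl group and the imine nitrogen. The other copy reacts at C6 and its imine nitrogen N2, which carries one hydrogen; C6 also bears a methyl group and an amino group. At the saddle point C6, C7, N1 and N2 form a ring of four atoms. In the product, `[H]/N=[C:7](/C)[C:6](C)(N)[NH:2][NH2:1]`, C6 now bears a methyl group, an amino group, N2 and C7; C7 bears a methyl group, the imine nitrogen and C6; N2 bears its hydrogen, C6 and N1; and N1 is an amino group on N2.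

Electronic energies in the gas phase, barriers from the separated molecules; both levels on geometries from B3LYP-D3(BJ)/def2-SVP. Between B3LYP/def2-SVP and B3LYP-D3(BJ)/def2-SVP this step's barrier moves by -7.6 kcal/mol: from 96.0 kcal/mol to 88.4 kcal/mol. For that change the class's median is -6.6 kcal/mol over 44 steps computed alike; eight of ten lie between -7.7 kcal/mol and -5.5 kcal/mol; this step lies inside that span. For a next step of this class computed alike, add the class's median to its barrier at B3LYP/def2-SVP and allow 1.1 kcal/mol either way for the barrier at B3LYP-D3(BJ)/def2-SVP: eight of ten or more of the counted steps lay inside. Taken as it is, this step's barrier at B3LYP/def2-SVP misses the one at B3LYP-D3(BJ)/def2-SVP by 7.6 kcal/mol; with the median added the sum reads 89.4 kcal/mol and misses by 1.0 kcal/mol: within the allowance. This step is itself among the 44 steps counted.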